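Start with the groups that sit on and next to the reacting atoms of this step, as drawn: `C=C(N)[CH:4]=[CH2:8].C[CH2:9][CH3:1]>>C[CH:9]=[CH2:1].C=C(N)[CH2:4][CH3:8]`. What is called its class here: steps of two public data sets, computed anew, whose bonds form, break and change in order between the same elements and in the same pattern as this one's.

What are the two molecules? On the left you have `[CH2:8]=[CH:4]C(=C)N`, a butadiene with an amino group on an inner carbon, and `CCC`, which is propane. Which carbons of the diene react? C4 and C8, the two ends of one of its double bonds. C8 is a terminal carbon bearing two hydrogens and no other group. C4 bears one hydrogen and is joined to the carbon that holds the amino group; that carbon also carries the second double bond, out to an unlabelled methylene end. So the amino group stands next to C4, and no atom other than carbon or hydrogen sits directly on C4 or C8.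

And in propane? C9 is the central carbon: it bears a methyl group, C1, H9 and one further hydrogen. C1 is a terminal carbon, and H1 is one of its three hydrogens.

Now, what happens? Two hydrogens pass from propane to the diene. C9-H9 breaks and H9-C4 forms. In the same step C1-H1 breaks and H1-C8 forms. Two bonds form and two break, C9-C1 rises to a double bond, and C4-C8 drops to a single bond. At the saddle point the reacting atoms form a ring of six atoms: C9, H9, C4, C8, H1 and C1. What comes out? Propene, `C=CC`, and `C=C(N)[CH2:4][CH3:8]`, in which C4 now bears two hydrogens and C8 three.

Both barriers are electronic energies in the gas phase, counted from the separated molecules, on geometries from B3LYP-D3(BJ)/def2-SVP. At B3LYP/def2-SVP this step's barrier is 50.2 kcal/mol, at B3LYP-D3(BJ)/def2-SVP 43.4 kcal/mol: a move by -6.8 kcal/mol. That move has a median of -5.7 kcal/mol in its class (71 steps computed alike) and runs from -6.9 kcal/mol to -4.7 kcal/mol in eight of ten: this step lies inside that span. The barrier at B3LYP/def2-SVP with the class's median added came within 1.2 kcal/mol of the barrier at B3LYP-D3(BJ)/def2-SVP in eight of ten or more of these steps: allow for as much on a next step of the class. This step's own sum, 44.5 kcal/mol, misses its barrier at B3LYP-D3(BJ)/def2-SVP by 1.1 kcal/mol: within the allowance; taken as it is, the barrier at B3LYP/def2-SVP misses that at B3LYP-D3(BJ)/def2-SVP by 6.8 kcal/mol; this step is itself among the 71 steps counted.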